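`O=[C:2](O)[CH3:1].N=[C:4]=[NH:5]`

To make C1-C4 and N5-C2 and to break C1-C2 in `O=[C:2](O)[CH3:1].N=[C:4]=[NH:5]>>[H]/N=[C:4](/[NH:5][C:2](=O)O)[CH3:1]`, how high is the barrier, and how much does it depend on the kind of calculation?

The steps of one class all share one pattern of changing bonds between the same elements; in this step a carbon-carbon bond forms, a carbon-nitrogen bond forms, a carbon-carbon bond breaks and a carbon-nitrogen double bond becomes a single bond; the members are steps that start from two molecules, taken from a public data set and computed anew. The class takes in which changing bonds share an atom and leaves out all else in a structure; in size the members go up to 10 non-hydrogen atoms.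

Let us read the two molecules. The one on the left, `[CH3:1][C:2](=O)O`, is acetic acid: C1 is its methyl carbon with three hydrogens, and C2 is the carboxyl carbon, bearing a carbonyl oxygen and a hydroxyl group. The one on the right, `N=[C:4]=[NH:5]`, is carbodiimide: C4 is the central carbon, with a double bond to N5 and a double bond to a second nitrogen, and each nitrogen carries one hydrogen. C1-C2 breaks, which takes the methyl group off the carboxyl carbon. C1-C4 forms, placing that methyl group on the central carbon. N5-C2 forms, placing the carboxyl carbon on N5, and N5-C4 drops to a single bond. At the saddle point the reacting atoms C1, C2, N5 and C4 form a ring of four atoms. What is new in the product, `[H]/N=[C:4](\[CH3:1])[NH:5][C:2](=O)O`, is a central carbon C4 that now bears the methyl group, and an N5 that now bears the carboxyl carbon beside its hydrogen and its single bond to C4.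

Counted from the separated molecules: electronic energies, gas phase, geometries from B3LYP-D3(BJ)/def2-SVP throughout. At B3LYP/def2-SVP this step's barrier is 77.6 kcal/mol, at B3LYP-D3(BJ)/def2-SVP 73.2 kcal/mol: a move by -4.4 kcal/mol. The 44 steps of its class computed alike show -6.8 kcal/mol in the median for that change, eight of ten between -8.2 kcal/mol and -5.1 kcal/mol: this step lies over the upper end of that span. For a next step computed alike expect the barrier at B3LYP-D3(BJ)/def2-SVP within 1.7 kcal/mol of its barrier at B3LYP/def2-SVP plus the class's median: of the steps counted, eight of ten or more bear that out. With nothing added this step's barriers at B3LYP/def2-SVP and at B3LYP-D3(BJ)/def2-SVP lie 4.4 kcal/mol apart; once the median is added the distance is 2.4 kcal/mol (the sum: 70.8 kcal/mol): outside the allowance. This step is one of the 44 steps counted.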